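In `O=[C:8](O)[CH:1](O)[CH:4](O)[OH:6]` the central carbon C1 bears a hydroxyl group and the carboxylic acid group through C8. Its neighbour C4 bears two hydroxyl groups, and one of these is O6. C8 already holds a carbonyl oxygen and a hydroxyl oxygen of its own.

What has to change to reach `O/[CH:4]=[CH:1]\O` and `O=[C:8](O)[OH:6]`? O6 ends up on the acid carbon, so the bond C8-O6 forms. The bond C4-O6 breaks, and the bond C1-C8 breaks as well. Between the two carbons that stay behind, C4-C1 rises to a double bond, with one hydroxyl group left at each end. The acid carbon leaves with three oxygen atoms around it.

Which atoms take part at the saddle point? They are C1, C4, O6 and C8, and at the transition state they form a ring of four atoms. The hydroxyl group passes from C4 to C8 while the carbon chain is cut in the same step.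

How high is the climb to this ring? A convention is needed before any energy is named: the level is B3LYP-D3(BJ)/def2-SVP in the gas phase and the energies are given in electronic energy, unless something else is named; a barrier is counted from the minimum at the reactant end of the path. The saddle point and the minima on both sides of it were optimised there, and every other level is a single point on those geometries. For the step at the geometry's own level the calculation gives a 61.4 kcal/mol barrier in electronic energy above the minimum at the reactant end of the path at B3LYP-D3(BJ)/def2-SVP in the gas phase. Between the two ends it gives a reaction energy of -1.1 kcal/mol in electronic energy between the minima at the two ends of the path at B3LYP-D3(BJ)/def2-SVP in the gas phase.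

What does the same functional give once its dispersion term is left away? The calculation gives a 61.7 kcal/mol barrier in electronic energy above the minimum at the reactant end of the path at B3LYP/def2-SVP//B3LYP-D3(BJ)/def2-SVP in the gas phase, and going from B3LYP-D3(BJ)/def2-SVP to B3LYP/def2-SVP//B3LYP-D3(BJ)/def2-SVP, in electronic energy in the gas phase, moves the barrier, counted from the minimum at the reactant end of the path, by 0.3 kcal/mol, which counts as about the same. The ends of the path are then separated by a reaction energy of -1.9 kcal/mol in electronic energy between the minima at the two ends of the path at B3LYP/def2-SVP//B3LYP-D3(BJ)/def2-SVP in the gas phase.

What does the next functional, with the other basis set, give? The calculation gives a 66.0 kcal/mol barrier in electronic energy above the minimum at the reactant end of the path at M06-2X/def2-TZVP//B3LYP-D3(BJ)/def2-SVP in the gas phase. Against the geometry's own level, going from B3LYP-D3(BJ)/def2-SVP to M06-2X/def2-TZVP//B3LYP-D3(BJ)/def2-SVP, in electronic energy in the gas phase, raises the barrier, counted from the minimum at the reactant end of the path, by 4.5 kcal/mol. For the two ends it gives a reaction energy of 5.2 kcal/mol in electronic energy between the minima at the two ends of the path at M06-2X/def2-TZVP//B3LYP-D3(BJ)/def2-SVP in the gas phase.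

And the third functional, in that same basis set? Here the calculation gives a 63.3 kcal/mol barrier in electronic energy above the minimum at the reactant end of the path at ωB97M-V/def2-TZVP//B3LYP-D3(BJ)/def2-SVP in the gas phase, with a reaction energy of 5.6 kcal/mol in electronic energy between the minima at the two ends of the path at ωB97M-V/def2-TZVP//B3LYP-D3(BJ)/def2-SVP in the gas phase. As for the move of the barrier, going from B3LYP-D3(BJ)/def2-SVP to ωB97M-V/def2-TZVP//B3LYP-D3(BJ)/def2-SVP, in electronic energy in the gas phase, raises the barrier, counted from the minimum at the reactant end of the path, by 1.9 kcal/mol.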